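How high is the barrier between the two reactants below and their products? The step as drawn is `c1(cn2cccc(c2n1)C)C[N:4](Cc1nc2ccccc2c(=O)[nH]1)C(C)C.[CH3:7][Br:9]>>Cc1cccn2cc(C[N@+:4](Cc3nc4ccccc4c(=O)[nH]3)(C(C)C)[CH3:7])nc12.[Br-:9]`. In kind, the step is a displacement of halide from an alkyl halide by a tertiary amine.

The structures come next. In the substrate, N4 is a neutral nitrogen with three carbon neighbours and no hydrogen. One neighbour belongs to an isopropyl group. The other two are methylene carbons, each joining N4 to a different fused bicyclic ring system. One system combines a five-membered and a six-membered ring and bears a methyl group. The other is a benzene ring fused to a six-membered ring that holds a carbonyl group and a ring nitrogen bearing hydrogen. The substrate contains other nitrogen atoms, but the reaction as drawn places the new methyl group on N4. In the bromomethane, C7 carries three hydrogens and Br9. In the products, N4 has four carbon neighbours and a formal positive charge, and Br9 is a bromide anion. N4-C7 forms and C7-Br9 breaks.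

Two lengths give the scale: C7-Br9 at 1.95 Å at the reactant end of the path and N4-C7 at 1.50 Å at the end of the path. What lengths do these two bonds have at the saddle point? The optimised structure has lengths of 1.96 Å for N4-C7 and 2.50 Å for C7-Br9 in the transition structure. Here, GFN2-xTB supplied charges and Wiberg bond orders. How much bond does each hold in that structure? The calculation assigns a bond order of 0.39 for N4-C7 at the saddle and a bond order of 0.54 for C7-Br9. Which reactant supplies electrons? The substrate has given up charge at the saddle point, and the bromomethane has taken up charge at the saddle point.

The height asked about at the beginning remains. Behind the coordinates and energies stands OrbMol v2, which is a neural network potential. The measure is gas-phase electronic energy, from the isolated molecules, if nothing else is said. For this step, the computation yields a 21.5 kcal/mol barrier. The barrier belongs to a single starting conformer. The potential approximates ωB97M-V/def2-TZVPD.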